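Student: When somebody quotes the barrier of this rearrangement, which number do they mean?

Tutor: Let us look at the molecule before any number. The reactant is `CC[C:5]([CH2:1][O:4][CH:9]=[CH2:3])=[CH2:6]`. O4 carries a vinyl group, C9 and C3, on one side and the methylene C1 on the other. C1 is joined to C5, which bears an ethyl group and the terminal methylene C6. C3 and C6 are both unsubstituted ends. On the way to `CC[C:5](=[CH2:1])[CH2:6][CH2:3][CH:9]=[O:4]`, C3-C6 forms and O4-C1 breaks. C9-O4 rises to a double bond, and C1-C5 rises to a double bond. C3-C9 drops to a single bond, and C5-C6 drops to a single bond. The reacting atoms make a ring of six atoms at the transition state, and its shape is a boat.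

The forecaster reasoned that the ethyl group on C5 is not at a reacting end and should shift the barrier only slightly. It reasoned that the unsubstituted parent through a chair sets the baseline, and that a boat would cost some extra on top of that. For the reaction energy, the forecaster argued that trading a carbon-oxygen single bond and a carbon-carbon pi bond for a carbon-carbon single bond and a carbonyl pi bond should release energy.

Now a convention is needed: what follows is electronic energy at ωB97M-V/def2-TZVP on geometries from B3LYP-D3(BJ)/def2-SVP in the gas phase wherever nothing else is named, with each barrier counted from the reactant at its lowest located minimum. For this saddle point the calculation finds a 37.4 kcal/mol barrier in electronic energy above the reactant at its lowest located minimum at ωB97M-V/def2-TZVP//B3LYP-D3(BJ)/def2-SVP in the gas phase. The blind forecast of 36.5 kcal/mol for the barrier in electronic energy above the reactant at its lowest located minimum at ωB97M-V/def2-TZVP//B3LYP-D3(BJ)/def2-SVP in the gas phase came out 0.9 kcal/mol too low, which counts as a hit. The two sides differ by a reaction energy of -16.6 kcal/mol in electronic energy between the separate, relaxed molecules of the two sides at ωB97M-V/def2-TZVP//B3LYP-D3(BJ)/def2-SVP in the gas phase. On that energy balance, the blind forecast of -17.5 kcal/mol for the reaction energy in electronic energy between the separate, relaxed molecules of the two sides at ωB97M-V/def2-TZVP//B3LYP-D3(BJ)/def2-SVP in the gas phase came out 0.9 kcal/mol too low, which counts as a hit.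

The same saddle point carries other numbers too: keeping the structures of the saddle point and of the minima on both sides as B3LYP-D3(BJ)/def2-SVP gave them, the barrier in electronic energy above the reactant at its lowest located minimum in the gas phase is 32.2 kcal/mol at B3LYP-D3(BJ)/def2-SVP, 31.0 kcal/mol at B3LYP-D3(BJ)/6-31G(d), 38.8 kcal/mol at M06-2X/def2-TZVP, 36.8 kcal/mol at ωB97X-D/6-311+G(d,p) and 37.4 kcal/mol at ωB97M-V/def2-TZVP. Taking the shifts one by one, set against B3LYP-D3(BJ)/def2-SVP, B3LYP-D3(BJ)/6-31G(d)//B3LYP-D3(BJ)/def2-SVP lowers the barrier, counted from the reactant at its lowest located minimum, by 1.2 kcal/mol, both in electronic energy in the gas phase. Set against B3LYP-D3(BJ)/def2-SVP, M06-2X/def2-TZVP//B3LYP-D3(BJ)/def2-SVP raises the barrier, counted from the reactant at its lowest located minimum, by 6.6 kcal/mol, both in electronic energy in the gas phase. Finally, set against B3LYP-D3(BJ)/def2-SVP, ωB97X-D/6-311+G(d,p)//B3LYP-D3(BJ)/def2-SVP raises the barrier, counted from the reactant at its lowest located minimum, by 4.6 kcal/mol, both in electronic energy in the gas phase.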